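`C1C[N+:6]([O-:7])=[CH:4]C1.C[C:2](C)=[CH:5][N+](=O)[O-]`

Ring first. The reacting atoms form a ring of five: C4, N6 and O7 from one partner, C2 and C5 from the other. The step as drawn: `C1C[N+:6]([O-:7])=[CH:4]C1.C[C:2](C)=[CH:5][N+](=O)[O-]>>C[C:2]1(C)[O:7][N:6]2CCC[C@@H:4]2[C@H:5]1[N+](=O)[O-]`. The step drawn here, read from left to right, is a 1,3-dipolar cycloaddition of a nitrone to an alkene.

The left molecule, `C1C[N+:6]([O-:7])=[CH:4]C1`, is a five-membered ring made of N6, C4 and three methylene carbons. N6 has a formal plus charge, O7 hangs on it with a formal minus charge, and C4-N6 is drawn double. So the three labelled atoms sit in a row, with C4 and O7 as its two ends. The right molecule, `C[C:2](C)=[CH:5][N+](=O)[O-]`, is the alkene. C2 carries two methyl groups, C5 carries one hydrogen and the nitro group, and C5-C2 is drawn double. Its two ends are C5 and C2.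

In `C[C:2]1(C)[O:7][N:6]2CCC[C@@H:4]2[C@H:5]1[N+](=O)[O-]`, C4 is bonded to C5 and O7 is bonded to C2, so a new five-membered ring closes through O7, N6, C4, C5 and C2. It shares N6 and C4 with the ring of the left molecule. The nitro group stays on C5 and the two methyl groups stay on C2. C4 and C5 are drawn with defined stereochemistry. Two bonds form: C4-C5 and O7-C2. C4-N6 drops to a single bond, and C5-C2 drops to a single bond. The transition state in this calculation is the exo one, with the nitro group as reference.

Conventions for later: unless the sentence names something else, read every energy as electronic energy at B3LYP-D3(BJ)/def2-SVP in the gas phase and every barrier as measured from the complex of the two partners. Also, by bond order is meant the Wiberg bond order in the IAO basis. The path runs in one stage.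

The two distances to watch along it are C4-C5 and O7-C2. Once 2% of the stretch of the path in which the bonds change lies behind, the electronic energy at B3LYP-D3(BJ)/def2-SVP in the gas phase has come to 4.6 kcal/mol above the complex of the two partners; C4-C5 measures 2.82 Å (bond order 0.03), O7-C2 measures 2.49 Å (0.07).

Where does the transition state lie? The transition state comes at 56% of the stretch of the path in which the bonds change. Now C4-C5 and O7-C2 once more, at that place. Once 56% of the stretch of the path in which the bonds change lies behind, the electronic energy at B3LYP-D3(BJ)/def2-SVP in the gas phase has come to 15.3 kcal/mol above the complex of the two partners; C4-C5 measures 2.19 Å (bond order 0.36), O7-C2 measures 1.91 Å (0.46).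

How high is the barrier? The calculation gives a barrier of 15.3 kcal/mol above the complex of the two partners, in electronic energy at B3LYP-D3(BJ)/def2-SVP in the gas phase, next to a barrier of 15.7 kcal/mol above the complex of the two partners, in electronic energy at ωB97M-V/def2-TZVP//B3LYP-D3(BJ)/def2-SVP in the gas phase.

How far have the two forming bonds come by the transition state? At the transition state the two forming bonds stand, on average, at 44% of their change in bond order; under 40% counts as early and over 60% as late, so it is central; the per cent of the stretch measures something else, the place on the way.

The path goes on beyond the point at 56% of the stretch of the path in which the bonds change: the energy there is still 28.6 kcal/mol above the minimum at the product end of the path. The step as a whole carries a reaction energy of -13.3 kcal/mol between the minima at the two ends of the path, in electronic energy at B3LYP-D3(BJ)/def2-SVP in the gas phase.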